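Which groups sit on the reacting atoms of `O=[C:8]1[CH2:6][C@@H:3](C(F)(F)F)[O:5]1>>O=[C:8]=[CH2:6].FC(F)(F)[CH:3]=[O:5]`? You find a trifluoromethyl group and one hydrogen on C3, two hydrogens on C6, and on C8 a doubly bonded oxygen along with the ring oxygen O5. The step drawn here, read from left to right, is a [2+2] cycloreversion of a beta-lactone to a ketene and a carbonyl compound. What is the molecule on the left? The reactant `O=[C:8]1[CH2:6][C@@H:3](C(F)(F)F)[O:5]1` is a four-membered ring of three carbons and one oxygen. C3 is its one stereocentre as drawn. And on the right? You have two separate molecules: the ketene `[CH2:6]=[C:8]=O` and the carbonyl compound `[O:5]=[CH:3]C(F)(F)F`, an aldehyde that keeps the trifluoromethyl group on C3. Which bonds are gone? C6-C3 breaks, and O5-C8 breaks. Which bonds are new on the product side? C6-C8 rises to a double bond in the ketene, and C3-O5 rises to a double bond in the aldehyde. By reaction energy is meant the difference between the separate, relaxed molecules of the two sides; electronic energies in the gas phase are used throughout; the geometries come from B3LYP-D3(BJ)/def2-SVP and stay the same at both levels. This step's reaction energy is 36.9 kcal/mol at M06-2X/def2-TZVP and 37.6 kcal/mol at ωB97M-V/def2-TZVP: a shift of +0.7 kcal/mol. Among the 167 steps counted for this class, the shift has its median at +1.6 kcal/mol; +1.0 kcal/mol to +2.1 kcal/mol holds eight of ten; this step is among those counted and lies under that span. On a further step of the class, the reaction energy at ωB97M-V/def2-TZVP is estimated as the one at M06-2X/def2-TZVP plus 1.6 kcal/mol, usually to within 0.6 kcal/mol, that span's farthest reach from its median; such a margin covers the move from one level to the other and says nothing of the error left at the second. This step by the rule: 36.9 kcal/mol plus 1.6 kcal/mol comes to 38.5 kcal/mol, where ωB97M-V/def2-TZVP gives 37.6 kcal/mol; the two values lie 0.9 kcal/mol apart, outside the margin.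

How often such an estimate holds was counted on some computed cases of the class; for further cases it may hold less often.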